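When the diene `CC[C:3]1=[CH:2][CH:9]=[CH:6]C1` meets the alkene `N#C[CH:7]=[CH2:1]`, which end of the alkene ends up on the ring carbon that carries the ethyl group?

Start with what the drawings give. The diene is a five-membered ring with the ethyl group on C3, the double bonds C3-C2 and C9-C6 joined through C2-C9, and a ring methylene linking C6 back to C3. In the alkene, C7 carries the cyano group and C1 is the bare methylene end. Whichever way the pair adds, C3-C2 drops to a single bond, C9-C6 drops to a single bond, C1-C7 drops to a single bond and C2-C9 rises to a double bond. The fork lies in the two new bonds. On the meta paths C3-C1 and C6-C7 form, as in `CC[C:3]1=[CH:2][CH:9]=[CH:6]C1.N#C[CH:7]=[CH2:1]>>CC[C@:3]12C[C@H:6]([CH:9]=[CH:2]1)[C@@H:7](C#N)[CH2:1]2`; on the ortho paths C3-C7 and C6-C1 form, as in `CC[C:3]1=[CH:2][CH:9]=[CH:6]C1.N#C[CH:7]=[CH2:1]>>CC[C@:3]12C[C@H:6]([CH:9]=[CH:2]1)[CH2:1][C@@H:7]2C#N`. Each pairing comes in an endo and an exo form, and that makes four paths.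

Three things are open. How long are the two new bonds at each transition state? What barrier does each path have? Does the split between meta and ortho, or between endo and exo, show in those barriers?

Begin with the meta pairing in its exo form, where the reacting atoms make a ring of six atoms: the optimised structure has 2.12 Å for C3-C1 and 2.34 Å for C6-C7 at the transition state of the exo meta path. Unless something else is named, an energy here is an electronic energy at ωB97M-V/def2-TZVP on geometries from B3LYP-D3(BJ)/def2-SVP in the gas phase, and a barrier is counted from the separated molecules. This structure carries a barrier on the exo meta path of 13.7 kcal/mol in electronic energy above the separated molecules at ωB97M-V/def2-TZVP//B3LYP-D3(BJ)/def2-SVP in the gas phase. The endo form of the same pairing, again through a ring of six atoms, has 2.12 Å for C3-C1 and 2.34 Å for C6-C7 at the transition state of the endo meta path. The calculation gives it a barrier on the endo meta path of 13.8 kcal/mol in electronic energy above the separated molecules at ωB97M-V/def2-TZVP//B3LYP-D3(BJ)/def2-SVP in the gas phase. The barrier in electronic energy above the separated molecules at ωB97M-V/def2-TZVP//B3LYP-D3(BJ)/def2-SVP in the gas phase on the exo meta path, 13.7 kcal/mol, and that on the endo meta path, 13.8 kcal/mol, are about the same.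

Now turn the alkene round. The ortho pairing in its endo form has 2.40 Å for C3-C7 and 2.09 Å for C6-C1 at the transition state of the endo ortho path, and computed energies give it a barrier on the endo ortho path of 12.8 kcal/mol in electronic energy above the separated molecules at ωB97M-V/def2-TZVP//B3LYP-D3(BJ)/def2-SVP in the gas phase. In its exo form the same pairing has 2.52 Å for C3-C7 and 2.04 Å for C6-C1 at the transition state of the exo ortho path, along with a barrier on the exo ortho path of 12.5 kcal/mol in electronic energy above the separated molecules at ωB97M-V/def2-TZVP//B3LYP-D3(BJ)/def2-SVP in the gas phase.

Do the two ortho paths separate? The barrier in electronic energy above the separated molecules at ωB97M-V/def2-TZVP//B3LYP-D3(BJ)/def2-SVP in the gas phase of the endo ortho path and that of the exo ortho path lie 0.3 kcal/mol apart, which counts as about the same. The exo ortho path and the endo ortho path lie too close to name a winner. And across the fork between the pairings? Going from the exo meta path to the exo ortho path lowers the barrier in electronic energy above the separated molecules at ωB97M-V/def2-TZVP//B3LYP-D3(BJ)/def2-SVP in the gas phase by 1.2 kcal/mol, from 13.7 kcal/mol to 12.5 kcal/mol. For the endo meta structure against the exo ortho one, going from the endo meta path to the exo ortho path lowers the barrier in electronic energy above the separated molecules at ωB97M-V/def2-TZVP//B3LYP-D3(BJ)/def2-SVP in the gas phase by 1.3 kcal/mol, from 13.8 kcal/mol to 12.5 kcal/mol. All four paths lie within a range of 1.3 kcal/mol between the lowest and the highest value of the barrier in electronic energy above the separated molecules at ωB97M-V/def2-TZVP//B3LYP-D3(BJ)/def2-SVP in the gas phase in the series.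

What about the products on each side of the fork? In rising order of the reaction energy in electronic energy between the separate, relaxed molecules of the two sides at ωB97M-V/def2-TZVP//B3LYP-D3(BJ)/def2-SVP in the gas phase: the endo ortho path, -32.2 kcal/mol, and the exo ortho path, -32.2 kcal/mol, and the exo meta path, -31.7 kcal/mol, and the endo meta path, -31.6 kcal/mol, about the same.

Back to the transition states, and to what sets them apart. Which new bond is the short one in each structure? C3-C1 at the transition state of the exo meta path, 2.12 Å, is shorter than C6-C7, 2.34 Å, and C3-C1 at the transition state of the endo meta path, 2.12 Å, is shorter than C6-C7, 2.34 Å. On the ortho side, C6-C1 at the transition state of the endo ortho path, 2.09 Å, is shorter than C3-C7, 2.40 Å, and C6-C1 at the transition state of the exo ortho path, 2.04 Å, is shorter than C3-C7, 2.52 Å.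

For charges and progress, the charges are IAO charges and the bond orders are of Wiberg's kind, in the IAO basis, at B3LYP-D3(BJ)/def2-SVP. Take the methylene end of the alkene across the fork, with C1 with a charge of -0.26 e at the transition state of the exo meta path beside C1 with a charge of -0.24 e at the transition state of the exo ortho path. The cyano-bearing carbon gives C7 with a charge of -0.21 e at the transition state of the exo meta path beside C7 with a charge of -0.23 e at the transition state of the exo ortho path. Which of the two new bonds has come further in the exo ortho structure? At the transition state of the exo ortho path, C3-C7 is less advanced than C6-C1. Where does the saddle point sit along each path? The transition state is early in all four paths.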